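Two bonds have to be made in `CC(=O)[C:3]#[N+:2][O-:4].C[C:6]#[C:7]c1ccoc1>>CC(=O)[c:3]1[n:2][o:4][c:7](-c2ccoc2)[c:6]1C`: C3-C6 and O4-C7, and the triple bonds C3-N2 and C6-C7 have to give way to ring bonds. The step drawn here, read from left to right, is a 1,3-dipolar cycloaddition of a nitrile oxide to an alkyne.

On the left, the nitrile oxide `CC(=O)[C:3]#[N+:2][O-:4]` is built on a chain of three atoms: C3, N2 and O4. N2, in the middle, carries the formal positive charge, and O4, at the end of the chain, carries the formal negative charge. An acetyl group stands on C3, attached through its carbonyl carbon. Beside it is the alkyne `C[C:6]#[C:7]c1ccoc1`, with a methyl group on C6 and a furan ring on C7. That furan is joined through a ring carbon that does not touch the furan oxygen. On the right, `CC(=O)[c:3]1[n:2][o:4][c:7](-c2ccoc2)[c:6]1C` is one neutral molecule, an isoxazole. Its new five-membered ring runs through C3, N2, O4, C7 and C6, and it carries no formal charges on N2 or O4.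

One set of geometries, optimised at B3LYP-D3(BJ)/def2-SVP, serves both levels; all energies are electronic energies in the gas phase; by reaction energy is meant the difference between the separate, relaxed molecules of the two sides. This step's reaction energy reads -83.1 kcal/mol at B3LYP-D3(BJ)/def2-SVP and -76.6 kcal/mol at B3LYP-D3(BJ)/def2-TZVP: a shift of +6.5 kcal/mol. In this class, with 231 steps counted, the shift has its median at +6.5 kcal/mol; +5.4 kcal/mol to +7.7 kcal/mol holds eight of ten; this step, one of those counted, lies inside that span. For a further step of this class, the class's rule gives that step's reaction energy at B3LYP-D3(BJ)/def2-TZVP as the one at B3LYP-D3(BJ)/def2-SVP plus 6.5 kcal/mol, usually to within 1.2 kcal/mol, as far as that span reaches from the median; it is the shift's spread that the margin measures: how near either level comes to the true value is another matter. On this step -83.1 kcal/mol plus 6.5 kcal/mol gives -76.6 kcal/mol, which is the value computed at B3LYP-D3(BJ)/def2-TZVP to the tenth.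

How often such an estimate holds was counted on some computed cases of the class; for further cases it may hold less often.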